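A forecaster looking at this step could see the drawn structures and the list of changing bonds, and it could see no computed energy and no computed length. Drawn with labels on the reacting atoms, the step is `CC(C)(C)O[C@@:3](Oc1ccccc1)([N@@H+:10]1C[C@H](c2ccc(=O)[nH]c2)[C@H](CC(=O)O)[C@H]1C(=O)O)[O-:8].c1ccc[nH:1][c:7]1=[O:9]>>[nH]1cc([C@H]2C[N:10]([C@:3](OC(C)(C)C)([OH:8])Oc3ccccc3)[C@H](C(=O)O)[C@H]2CC(O)=O)ccc1=O.[c:7]1(cccc[n:1]1)[OH:9]`. In kind, the step is a proton relay through 2-pyridone which converts a zwitterionic tetrahedral adduct into the neutral one. On the left, C3 bears a tert-butoxy group, a phenoxy group, O8 and the ring nitrogen N10. O8 has a formal negative charge, while N10 has a formal positive charge and carries H10. That nitrogen belongs to a five-membered ring with a carboxylic acid group, a carboxymethyl group and a pyridone ring of its own as substituents. The partner is a six-membered ring. In it, N1 carries H1, and C7 carries O9 as a carbonyl oxygen. Two bonds form, O8-H1 and H10-O9, and two break, N10-H10 and N1-H1. In the products, O8 carries the former H1, N10 is neutral, O9 carries the former H10 and N1 bears no hydrogen.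

The forecaster pictured the pyridone bridging the two charged sites, with N1-H1 donating to O8 and O9 accepting H10 from N10. It reasoned that separated charges on nearby atoms should be very costly in the gas phase. Neutralising them should release much energy despite the shuttle's change to its hydroxy tautomer, which the forecaster mistook for the less favourable one, though in the gas phase it is slightly the more stable. The forecaster expected short contacts between O8 and H1 and between H10 and O9 in the reactants. Both protons would then need to shift only over short distances. The forecaster concluded that the barrier should be low. It thought that zero-point loss in the stretching modes of the moving protons should lower it further. The forecaster reasoned that so strong a release of energy should give an early transition state, with H1 nearer N1. It also thought that the alkoxide oxygen should be a very strong base in the gas phase and should pull hard on H1. The forecaster judged that these two effects should offset each other. H1 was expected to sit near the centre of a compressed contact, slightly nearer N1.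

Both energies and geometries were taken from OrbMol v2 (a neural network potential). Barriers start from the path's first minimum, as gas-phase free energy (298 K, 1 atm, low modes after Grimme); at the start of the path the molecules lie together as one complex. The step comes with a reaction energy of -0.6 kcal/mol between the two end minima, where the products stay together as one complex. At this level and between these minima, the step releases less energy than was forecast. Its saddle point gives a barrier that comes to 4.8 kcal/mol. The blind forecast of 3.0 kcal/mol for the barrier ended up 1.8 kcal/mol too low. The start is one located arrangement of the partners, in one conformer, which need not be the lowest.

Now the geometry of the saddle point. The bond orders are of Wiberg's kind, taken from GFN2-xTB. Around H10, the calculation finds N10-H10 of length 1.04 Å at the path's reactant end and then N10-H10 at 1.11 Å at the saddle point, beside N10-H10 with a bond order of 0.68. The oxygen of the pyridone shows an H10-O9 distance of 1.49 Å at the transition state and H10-O9 with a bond order of 0.20, and the products have an H10-O9 separation of 0.99 Å at the product end. Two carbon-oxygen bonds enter here as well, with C3-O8 with a bond order of 1.12 at the saddle and O9-C7 with a bond order of 1.37. On the pyridone side, the reactants have N1-H1 at 1.05 Å at the path's reactant end, and the computed saddle point has N1-H1 measuring 1.42 Å in the transition structure. The forecast of 1.24 Å for N1-H1 proved 0.18 Å too short. That same bond has N1-H1 with a bond order of 0.30. At O8, the saddle point has O8-H1 with a bond order of 0.56, and the products have O8-H1 of length 0.99 Å at the product end of the path. The computed saddle point places H1 with O8-H1 measuring 1.11 Å at the saddle. The guess of 1.27 Å for O8-H1 turned out 0.16 Å too long. The potential was fitted to ωB97M-V/def2-TZVPD. The energy of the saddle point was lowered by three tenths of a kcal/mol, to match DFT on steps of this kind.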